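The forecaster could see this step as drawn: `C[C:8]#[N+:5][CH2-:1].CC[C:6]#[CH:3]>>CC[C:6]1=[CH:3][CH2:1][N:5]=[C:8]1C`. It could also see which bonds change, and it saw no number at all: no energy, no length, no bond order.

As drawn, from left to right, this step is a 1,3-dipolar cycloaddition of a nitrile ylide to an alkyne.

To name the molecules, partner A is `[CH2-:1][N+:5]#[C:8]C`, which bears C1, N5 and C8, and partner B is `[CH:3]#[C:6]CC`, which bears C3 and C6. Two bonds form, C8-C6 and C1-C3, and C6-C3 drops to a double bond, as does N5-C8. The ethyl group stands on C6, C3 carries a hydrogen, and C8 carries a methyl group. The product is drawn with a five-membered ring. None of this gives a height or a distance. What has to be known is how high the climb is, how long the two forming bonds are at the saddle point, and what that saddle point looks like.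

From the structures the forecaster reasoned that partner A should be a strongly nucleophilic dipole with a high-lying occupied orbital. It expected the main interaction to be that orbital filling the empty orbital of the alkyne. It reasoned that the ethyl group would leave the triple bond electronically plain. It expected the cost of bringing two molecules together to add to the electronic barrier in the free energy. The forecaster reasoned that C1 should attack C3 as the carbanion-like end of the dipole. C8-C6 was expected to stay the longer forming bond because C8 would bend toward C6 only once charge had built on it. The forecaster concluded that both bonds would still be long and the transition state early.

Each of those claims needs testing, and the height comes first. That question needs a convention: what follows is free energy (low modes after Grimme, 1 M) at ωB97X-D/def2-TZVP on geometries from B3LYP-D3(BJ)/def2-SVP in the gas phase, with each barrier counted from the separated molecules, wherever nothing else is named. What is the electronic climb made of? The 9.8 kcal/mol of electronic energy to distort partner A, the 6.4 kcal/mol of electronic energy to distort partner B and the electronic interaction energy of -9.8 kcal/mol between them add up to the barrier of 6.4 kcal/mol in electronic energy above the separated molecules at B3LYP-D3(BJ)/def2-SVP in the gas phase. That still leaves the free energy open. Here the calculation arrives at a 20.5 kcal/mol barrier in free energy (low modes after Grimme, 1 M) above the separated molecules at ωB97X-D/def2-TZVP//B3LYP-D3(BJ)/def2-SVP in the gas phase, and the blind forecast of 20.0 kcal/mol for the barrier in free energy (low modes after Grimme, 1 M) above the separated molecules at ωB97X-D/def2-TZVP//B3LYP-D3(BJ)/def2-SVP in the gas phase lies 0.5 kcal/mol under the calculated value and counts as a hit. What lies beyond the saddle point? The two sides of the step stand apart by a -78.6 kcal/mol reaction energy in free energy (low modes after Grimme, 1 M) between the separate, relaxed molecules of the two sides at ωB97X-D/def2-TZVP//B3LYP-D3(BJ)/def2-SVP in the gas phase.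

Now the distances, one bond at a time. The optimised structure has C8-C6 at 2.45 Å at the transition state; the forecast of 2.65 Å for C8-C6 is 0.20 Å longer than the calculated value. The second forming bond stands at C1-C3 at 2.50 Å. The forecast of 2.25 Å for C1-C3 is 0.25 Å shorter than the calculated value. Where do these two bonds finish? The computed structure has C8-C6 at 1.49 Å at the product end of the path and C1-C3 at 1.50 Å.

How many stages does the path hold? The path has a single stage. Is the structure at the top a genuine saddle point, and what moves in it? It has a single imaginary frequency of 352i cm-1. Of the stretching of the two forming bonds in the imaginary mode, C1-C3 makes up 67%.

Distances alone give no measure of progress, and a second measure has to be defined. Charges are IAO charges and bond orders are Wiberg bond orders in the IAO basis, at B3LYP-D3(BJ)/def2-SVP. How far have the forming bonds come at the saddle point? The computed structure has a C8-C6 bond order of 0.20 at the transition state and a C1-C3 bond order of 0.21. Two other bonds belong beside them, with a C6-C3 bond order of 2.65 and a C1-N5 bond order of 1.46. Set against the whole path, on average the two forming bonds stand at 19% of their change in bond order. On the look of the saddle point, the blind forecast that the transition state would be early holds: the saddle point is early.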